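Start with what sits on the reacting atoms in `C/[CH:9]=[CH:4]/[CH:6]=[CH2:2].Fc1cccc(C[CH:1]=[O:7])c1>>C[C@@H:9]1[CH:4]=[CH:6][CH2:2][O:7][C@@H:1]1Cc1cccc(F)c1`. What do you see on the diene? C9 carries a methyl group, C2 is a bare methylene end, and C4 and C6 stand between them. And on the other partner? C1 is the aldehyde carbon, doubly bonded to O7, and it carries a methylene group leading to a benzene ring with a fluorine on it. As drawn, from left to right, this step is a hetero-Diels-Alder reaction of a diene with a heterodienophile.

Which bonds change? Two bonds form: C9-C1 and C2-O7. In the product, C4-C6 has risen to a double bond, while C9-C4, C6-C2 and C1-O7 have each dropped to a single bond. At the saddle point the reacting atoms form a ring of six atoms, and its shape is endo.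

The saddle point and the minima on both sides were optimised at B3LYP-D3(BJ)/def2-SVP. Every other level here is a single point on those geometries. How high is the barrier, and what does a change of level do to that number? Before any number, unless the sentence names something else, read every energy as electronic energy at B3LYP-D3(BJ)/def2-SVP in the gas phase and every barrier as measured from the separated molecules.

Take the shift to the basis set with the other name. In electronic energy in the gas phase, the change from B3LYP-D3(BJ)/def2-SVP to B3LYP/6-31G(d)//B3LYP-D3(BJ)/def2-SVP raises the barrier, counted from the separated molecules, by 12.4 kcal/mol (this shift includes the effect of dropping the dispersion correction). And what does the dispersion term do on its own? At B3LYP-D3(BJ)/def2-SVP, in electronic energy, the D3(BJ) dispersion term lowers the barrier, counted from the separated molecules, by 12.8 kcal/mol.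

Now, how high is the barrier at each level? Level after level on the same structures (the saddle point and the minima on both sides, from B3LYP-D3(BJ)/def2-SVP), the barrier in electronic energy above the separated molecules in the gas phase reads 17.7 kcal/mol at B3LYP-D3(BJ)/def2-SVP, 30.1 kcal/mol at B3LYP/6-31G(d) and 30.5 kcal/mol at B3LYP/def2-SVP.

What about the product side of the step? The calculation has a -25.9 kcal/mol reaction energy between the separate, relaxed molecules of the two sides, in electronic energy at B3LYP-D3(BJ)/def2-SVP in the gas phase. Next you read a -17.4 kcal/mol reaction energy between the separate, relaxed molecules of the two sides, in electronic energy at B3LYP/6-31G(d)//B3LYP-D3(BJ)/def2-SVP in the gas phase. The last entry is a -17.8 kcal/mol reaction energy between the separate, relaxed molecules of the two sides, in electronic energy at B3LYP/def2-SVP//B3LYP-D3(BJ)/def2-SVP in the gas phase.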